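`F/[CH:4]=[CH:3]/[CH+][C:6](Cl)=[CH2:7]`

Fluorine sits on C4 and chlorine on C6 in the step `F/[CH:4]=[CH:3]/[CH+][C:6](Cl)=[CH2:7]>>F[C@@H:4]1[CH2:7][C+:6](Cl)C=[CH:3]1`. As drawn, from left to right, this step is a 4 pi electrocyclic ring closure of a pentadienyl cation. The reactant `F/[CH:4]=[CH:3]/[CH+][C:6](Cl)=[CH2:7]` is an open chain of five carbon atoms with a positive charge drawn on its central carbon, the one unlabelled carbon of the chain. That central carbon bears one hydrogen and is bonded to C3 on one side and to C6 on the other. On the side of C3, the chain continues through the double bond C3-C4, drawn trans, with the fluorine on C4 standing opposite the cationic centre. C3 and C4 each carry one hydrogen. On the other side, C6 carries the chlorine and is doubly bonded to C7, a methylene end with two hydrogens. The two ends of the chain are therefore C4 and C7: one bears a fluorine and a hydrogen, the other two hydrogens, and the chlorine stands on the carbon next to C7. The new sigma bond C7-C4 forms between these two ends, so a ring closes. C3-C4 drops to a single bond, and C7-C6 drops to a single bond. The product `F[C@@H:4]1[CH2:7][C+:6](Cl)C=[CH:3]1` is a five-membered ring with one double bond, between C3 and the unlabelled carbon, and its positive charge is drawn on C6, which keeps the chlorine. C4 is now a drawn stereocentre bearing fluorine and hydrogen, and C7 is a methylene group of the ring. Electronic energies in the gas phase, barriers from the reactant at its lowest located minimum; both levels on geometries from B3LYP-D3(BJ)/def2-SVP. From B3LYP-D3(BJ)/def2-SVP to ωB97M-V/def2-TZVP this step's barrier goes from 13.7 kcal/mol to 11.2 kcal/mol: by -2.5 kcal/mol. The 188 steps of its class computed alike show -2.1 kcal/mol in the median for that change, eight of ten between -4.1 kcal/mol and -0.4 kcal/mol: this step lies inside that span. The barrier at B3LYP-D3(BJ)/def2-SVP with the class's median added came within 2.0 kcal/mol of the barrier at ωB97M-V/def2-TZVP in eight of ten or more of these steps: allow for as much on a next step of the class. This step's own sum, 11.6 kcal/mol, misses its barrier at ωB97M-V/def2-TZVP by 0.4 kcal/mol: within the allowance; taken as it is, the barrier at B3LYP-D3(BJ)/def2-SVP misses that at ωB97M-V/def2-TZVP by 2.5 kcal/mol; this step is one of the 188 steps counted.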